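What does the step `C[CH2:1][CH2:5][CH:6](O)[CH3:9]>>O[CH:6]=[CH2:9].C[CH:1]=[CH2:5].[H][H]` do to the bonds of its reactant, and what barrier belongs to it? The reactant `C[CH2:1][CH2:5][CH:6]([CH3:9])O` is a secondary alcohol on a chain of five carbons. C6 bears the hydroxyl group and one hydrogen, and a methyl group, C9, is bonded to it. On its other side C6 is joined to the methylene carbon C5, and C5 to a second methylene carbon, C1, which carries the terminal methyl group. All atoms are neutral as drawn, and the reactant has no ring. Three molecules stand on the right: vinyl alcohol `C=CO`, propene `C=CC` and molecular hydrogen `[H][H]`. What is called its class here: steps of two public data sets, computed anew, whose bonds form, break and change in order between the same elements and in the same pattern as this one's.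

Three bonds break in this step, and one forms. C6-C5 breaks, which cuts the chain between the carbon with the hydroxyl group and its methylene neighbour, and leaves a fragment of two carbons and a fragment of three. C1-H1 breaks at the methylene carbon that carries the methyl group. C9-H9 breaks at the methyl group on C6. H1 and H9 leave carbons that are three bonds apart along the chain, C1 and C9, and H1-H9 forms. At the saddle point the reacting atoms C1, C5, C6, C9, H9 and H1 form a ring of six atoms. The hydroxyl group, the hydrogen on C6 and the terminal methyl group stay where they are drawn. What is new in the products is two carbon-carbon double bonds and the hydrogen molecule: C6-C9 rises to a double bond, with C6 still bearing the hydroxyl group and C9 now a methylene end; C5-C1 rises to a double bond, with C5 now a methylene end and C1 bearing the methyl group and one hydrogen.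

Barriers from the minimum at the reactant end of the path, in electronic energy, in the gas phase, on geometries optimised at B3LYP-D3(BJ)/def2-SVP. This step's barrier reads 92.1 kcal/mol at B3LYP/def2-SVP and 90.9 kcal/mol at B3LYP-D3(BJ)/def2-SVP, a move by -1.2 kcal/mol. For that change the class's median is -1.8 kcal/mol over 35 steps computed alike; eight of ten lie between -2.5 kcal/mol and -1.2 kcal/mol; this step lies at the upper edge of that span. The barrier at B3LYP/def2-SVP with the class's median added came within 0.7 kcal/mol of the barrier at B3LYP-D3(BJ)/def2-SVP in eight of ten or more of these steps: allow for as much on a next step of the class. This step's own sum, 90.3 kcal/mol, misses its barrier at B3LYP-D3(BJ)/def2-SVP by 0.6 kcal/mol: within the allowance; taken as it is, the barrier at B3LYP/def2-SVP misses that at B3LYP-D3(BJ)/def2-SVP by 1.2 kcal/mol; this step is itself among the 35 steps counted. With the geometries unchanged, a better level, ωB97M-V/def2-TZVP, gives this step a barrier of 99.4 kcal/mol.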